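Bonds to make and break in `c1coc([C:2](=[O:9])[SiH3:8])n1>>c1coc([C:2][O:9][SiH3:8])n1`: Si8-O9 forms and Si8-C2 breaks, the silicon moves across from C2 to O9, the atom next door, and C2-O9 drops to a single bond. The reactant is a carbonyl compound with three things on the carbon: C2 holds O9 by a double bond, Si8 by a single bond, and a ring carbon by a single bond. Si8 carries three hydrogens and nothing else besides C2, and O9 has no partner other than C2. The ring is a five-membered oxazole, with one oxygen and one nitrogen, both bonded to the ring carbon that carries the carbonyl group; the other two ring atoms are carbons, each with a hydrogen. The product is a carbene: C2 now bears just two groups, O9 and the ring, and O9 now bears Si8.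

As drawn, this reaction is a 1,2-shift of silicon from carbon to oxygen in an acylsilane; a card (the numbers of one class's reactions, counted together) of that class is counted over 48 such reactions that we have computed ourselves; without exception they start from an acylsilane with three hydrogens or three methyl groups on silicon, or an acetylsilane with two hydrogens and a carbon group on silicon. All energies here are electronic, at ωB97M-V/def2-TZVP//B3LYP-D3(BJ)/def2-SVP in the gas phase, and a barrier is measured from the minimum at the reactant end of the path. The card's barriers: median 29.3 kcal/mol; eight in ten from 27.7 kcal/mol to 30.5 kcal/mol. On its own members, one left out at a time, the card's estimate errs by 0.9 kcal/mol on the mean and stays within two kcal/mol for 85% of them. Without this reaction in the count the card's median, its estimate, is 29.3 kcal/mol. For this reaction the calculation gives a barrier of 30.4 kcal/mol. Held against the range that eight in ten of the card's barriers fill, this barrier lies at its upper edge, within 0.1 kcal/mol of that end. At 1.1 kcal/mol too low, the estimate's miss is about as large as the card's mean error of 0.9 kcal/mol. At the saddle point, for Si8-O9 the card's middle eight tenths run from 1.81 Å to 1.89 Å, the card's estimate is 1.84 Å, the calculated length 1.86 Å; for Si8-C2 the card's middle eight tenths run from 2.04 Å to 2.09 Å, the card's estimate is 2.06 Å, the calculated length 2.01 Å.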